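Two bonds have to be made in `Fc1c(F)c(F)c([N:9]=[N+:8]=[N-:2])c(F)c1F.CN(C)[CH:1]=[CH2:7]>>CN(C)[C@@H:1]1[N:2]=[N:8][N:9](c2c(F)c(F)c(F)c(F)c2F)[CH2:7]1`, N9-C7 and N2-C1, and no bond is broken outright. Take the drawing atom by atom and trust nothing that cannot be read from it. N9 bears the pentafluorophenyl ring and is joined to N8, and N8 is joined to N2, so the azide is a chain of three nitrogens with N2 at its free end. In that chain N8 carries a formal positive charge and N2 a formal negative one; the product shows neither charge. C1 bears the dimethylamino group and is joined to C7, the methylene end of the alkene. The drawing pairs N9 with C7 and N2 with C1; the opposite pairing is not what is drawn here. N9-N8 drops to a single bond, and C7-C1 drops to a single bond. N2-N8 is drawn as a double bond in the azide and as a double bond in the product. The product holds a ring of five atoms: C1, N2, N8, N9 and C7, in that sequence, with C7 joined back to C1. The fluorines and the two methyl groups stand outside this ring, and none of their bonds is drawn as changing.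

The step drawn here, read from left to right, is a 1,3-dipolar cycloaddition of an azide to an alkene.

Here the level is B3LYP-D3(BJ)/def2-SVP in the gas phase, energies are told in electronic energy and a barrier is measured from the complex of the two partners, save where something else is named. Bond orders are Wiberg bond orders in the IAO basis.

Look at N9 and C7, and at N2 and C1, on the way up: how far apart do they stand at a point of the climb, and what is the energy there? In the calculation, the point at 25% of the stretch of the path in which the bonds change has an electronic energy at B3LYP-D3(BJ)/def2-SVP in the gas phase of 22.8 kcal/mol above the complex of the two partners, with 2.26 Å for N9-C7 (bond order 0.18), 2.46 Å for N2-C1 (0.15).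

Where does the transition state lie? The calculation finds that the transition state is reached at 43% of the stretch of the path in which the bonds change. And how high does it stand? The step carries a barrier of 25.1 kcal/mol above the complex of the two partners, in electronic energy at B3LYP-D3(BJ)/def2-SVP in the gas phase. Beside it stands a barrier of 30.1 kcal/mol above the complex of the two partners, in electronic energy at ωB97M-V/def2-TZVP//B3LYP-D3(BJ)/def2-SVP in the gas phase.

How far have N9-C7 and N2-C1 changed at that saddle point, taken as a pair? At the transition state the two forming bonds stand, on average, at 35% of their change in bond order; under 40% counts as early and over 60% as late, so it is early; the per cent of the stretch measures something else, the place on the way. Along the path the bonds change in one stage.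

How close do N9 and C7, and N2 and C1, stand beyond the transition state? On the computed path, the point at 75% of the stretch of the path in which the bonds change has an electronic energy at B3LYP-D3(BJ)/def2-SVP in the gas phase of 11.5 kcal/mol above the complex of the two partners, with 1.67 Å for N9-C7 (bond order 0.81), 1.95 Å for N2-C1 (0.63). The path goes on beyond the point at 75% of that stretch: the energy there is still 24.1 kcal/mol above the minimum at the product end of the path. The calculation arrives at a reaction energy that comes to -12.6 kcal/mol between the minima at the two ends of the path, in electronic energy at B3LYP-D3(BJ)/def2-SVP in the gas phase.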